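Question: for the step `N[CH2:4][C:7](=O)C[NH:1][CH:6]=O>>O=[C:7]1C[NH:1]1.N[CH2:4][CH:6]=O`, how high is the barrier, how long are the two breaking bonds at the saddle point, and what does the transition state look like?

The forecaster thought at once of a four-centre exchange of two single bonds with nothing supplied from outside. It reasoned that the orbitals of such an arrangement would overlap poorly, so that the barrier should be high. The forecaster argued that C7 would have to become the carbonyl carbon of a three-membered ring, which it expected to be costly. It reasoned further that N1 would have to give up its amide conjugation with the formyl group at C6. The forecaster held that the amino group next to C4 and the electrophilic character of C6 would take only a small amount off the barrier. The forecaster judged that the products would lie above the reactant, and it concluded that the transition state should be late. The forecaster therefore expected both breaking bonds to be strongly stretched at the saddle point. It thought that N1-C6 would be the shorter of the two because it is an amide bond in the reactant.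

The drawn structures say this much. The reactant `N[CH2:4][C:7](=O)C[NH:1][CH:6]=O` is one open chain. C4-C7 breaks and N1-C6 breaks, while C4-C6 forms and N1-C7 forms, and the four reacting atoms make a ring of four at the transition state. The products are the three-membered ring `O=[C:7]1C[NH:1]1` and the open chain `N[CH2:4][CH:6]=O`.

Now the geometry. The calculation places C4-C6 at 2.04 Å and N1-C7 at 1.52 Å and C4-C7 at 2.33 Å and N1-C6 at 1.55 Å at the transition state. For the bond orders a convention is needed: charges are IAO charges and bond orders are Wiberg bond orders in the IAO basis, at B3LYP-D3(BJ)/def2-SVP on the data set's geometries. For the two breaking bonds the calculation finds that the bond order of C4-C7 at the transition state, 0.22, is smaller than that of N1-C6, 0.76. On how far each of them has come: C4-C7 stands at 78% of its change in bond order at the transition state, and N1-C6 stands at 38% of its change in bond order. For the two forming bonds, the bond order of C4-C6 at the transition state, 0.46, is smaller than that of N1-C7, 0.73. At the nitrogen atom, at the transition state, N1-C6 is less advanced than N1-C7. Over the whole ring, the four forming and breaking bonds have made 56% of their change in bond order on average at the transition state.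

Next the energies, again with a convention: energies are given in electronic energy at B3LYP-D3/TZVP in the gas phase, unless something else is named, and a barrier is counted from the reactant as the data set optimised it on its own. The energies are the RGD1 data set's own, at B3LYP-D3/TZVP; the set assigned the saddle point to this reaction with a trained classifier and reports no path followed from it at a DFT level; bond orders and charges are ours, at B3LYP-D3(BJ)/def2-SVP on the data set's geometries. The calculation gives a barrier of 108.8 kcal/mol in electronic energy at B3LYP-D3/TZVP in the gas phase (above the reactant as the data set optimised it on its own). For the balance between the two sides it gives a reaction energy of 56.6 kcal/mol in electronic energy at B3LYP-D3/TZVP in the gas phase (between the molecules of the two sides, each as the data set optimised it on its own). For the back reaction it gives a reverse barrier of 52.1 kcal/mol in electronic energy at B3LYP-D3/TZVP in the gas phase (above the separate products, each as the data set optimised it on its own).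

The verdicts, item by item. On the height: the blind forecast of 78.0 kcal/mol for the barrier in electronic energy at B3LYP-D3/TZVP in the gas phase (above the reactant as the data set optimised it on its own) came out 30.8 kcal/mol too low. On the look of the saddle point: the blind forecast that the transition state would be late does not hold: the transition state is central. On the carbon-carbon bond that breaks: the blind forecast of 2.18 Å for C4-C7 at the transition state came out 0.15 Å too short, which counts as a hit. On the amide bond that breaks: the forecast of 1.98 Å for N1-C6 came out 0.43 Å too long.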